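At the reactant end of the path the molecule is `[N-:6]=[N+:9]=[N:7][c:3]1ccc(C(=O)C(F)(F)F)c[n:4]1`, a pyridine ring with two substituents. On C3, the ring carbon next to the ring nitrogen N4, stands an azide group: a chain of three nitrogens that runs from N7, bonded to C3, through N9 to the terminal N6. As drawn, N9 carries a formal positive charge and N6 a formal negative charge. The ring carbon opposite C3 carries the trifluoroacetyl group, and none of its bonds stands among those that change. In this structure N6 and N4 are unbonded atoms. The step as drawn, with labels on the reacting atoms, is `O=C(c1cc[c:3]([N:7]=[N+:9]=[N-:6])[n:4]c1)C(F)(F)F>>O=C(c1cc[c:3]2[n:7][n:9][n:6][n:4]2c1)C(F)(F)F`. As drawn, from left to right, this step is an azide-tetrazole ring closure.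

Reading the two sides against each other, the one new bond is N4-N6, and no bond is drawn as breaking. The new bond links the end of the chain to the ring nitrogen, so a five-membered ring closes, made up of C3, N7, N9, N6 and N4, and this ring shares C3 and N4 with the six-membered ring. By bond order is meant the Wiberg bond order in the IAO basis, by charge the IAO charge. By the computed bond orders, C3-N7 and N9-N6 change as well. The distance to watch along the path is N4-N6.

This discussion concerns one path of one molecule, and several things stay open at this stage. How high is the climb from the reactant end? Where on the path does the transition state lie? How far has the new bond come at that point? In how many stages does the path run? What follows is electronic energy at B3LYP-D3(BJ)/def2-SVP in the gas phase wherever nothing else is named, with each barrier counted from the minimum at the reactant end of the path.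

The atoms to look at are N6 and N4, the two ends of the bond that is to form. In the calculation, at 4% of the stretch of the path in which the bonds change the electronic energy at B3LYP-D3(BJ)/def2-SVP in the gas phase is 15.2 kcal/mol above the minimum at the reactant end of the path, with N4-N6 at 2.42 Å (bond order 0.10).

Attention now moves to the saddle point and its place on the path. The transition state comes at 49% of the stretch of the path in which the bonds change, and judged by how far the bond changes have come, the transition state is early. And what separates N6 from N4 at that place? At 49% of the stretch of the path in which the bonds change the electronic energy at B3LYP-D3(BJ)/def2-SVP in the gas phase is 21.1 kcal/mol above the minimum at the reactant end of the path, with N4-N6 at 1.96 Å (bond order 0.46).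

The height of this saddle point is the next matter. The climb comes out as a barrier in electronic energy above the minimum at the reactant end of the path at B3LYP-D3(BJ)/def2-SVP in the gas phase that comes to 21.1 kcal/mol. Beside it stands a barrier in electronic energy above the minimum at the reactant end of the path at ωB97M-V/def2-TZVP//B3LYP-D3(BJ)/def2-SVP in the gas phase that comes to 20.6 kcal/mol.

What of the stages of the path, and of the place where the new bond reaches the midpoint of its change? The path runs in one stage. For the new bond itself, N4-N6 reaches half of its change at 60% of the stretch of the path in which the bonds change.

Past the saddle point, attention returns to N6 and N4 and to the ring that they complete. Further on, at 97% of the stretch of the path in which the bonds change the electronic energy at B3LYP-D3(BJ)/def2-SVP in the gas phase is 8.8 kcal/mol above the minimum at the reactant end of the path, with N4-N6 at 1.45 Å (bond order 1.07). At 97% of that stretch the path is not yet at its end: the energy there lies 4.7 kcal/mol above the minimum at the product end of the path. The calculation arrives at a 4.1 kcal/mol reaction energy in electronic energy between the minima at the two ends of the path at B3LYP-D3(BJ)/def2-SVP in the gas phase.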